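Consider first what the drawn structures carry at their reacting atoms. The dipole is `C[N+:4](=[CH2:7])[CH2-:6]`: N4 bears a methyl group and a formal positive charge, C6 bears a formal negative charge, and both C6 and C7 are bare methylene ends joined to N4. The alkene is `CC(C)/[CH:5]=[CH:2]\C`: C5 bears an isopropyl group and one hydrogen, C2 bears a methyl group and one hydrogen, and the two groups stand cis across the double bond. The isopropyl group is branched at the carbon joined to C5, whereas the methyl group on C2 is not. The partners carry nothing else on these atoms.

The reaction as drawn is `C[N+:4](=[CH2:7])[CH2-:6].CC(C)/[CH:5]=[CH:2]\C>>CC(C)[C@H:5]1[CH2:6][N:4](C)[CH2:7][C@H:2]1C`. Each new bond joins a dipole end to an alkene carbon: C7 goes to C2 and C6 goes to C5. Two bonds form, C7-N4 drops to a single bond and C2-C5 drops to a single bond, and a ring of five atoms closes through N4, C6, C5, C2 and C7. Both paths make these bonds. The fork between them lies in their names and in the orientation of the alkene as it approaches the dipole. With the methyl group on C2 as the reference, one approach is called exo and the other endo. As drawn, the exo path leads to `CC(C)[C@H]1CN(C)C[C@H]1C`, and the endo path leads to `CC(C)[C@@H]1CN(C)C[C@@H]1C`. These are mirror images, and each path gives both enantiomers.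

The forecaster reasoned that saturated alkyl groups on the alkene would give the endo approach no electronic advantage. The forecaster expected that on the endo path the two alkyl groups would come close to the methyl group on nitrogen. The branched isopropyl group should feel this contact noticeably. On the exo path they should meet only the small hydrogens on C6 and C7. The forecaster thought that the methyl group on nitrogen could tilt to relieve the contact, and that this would keep the gap limited. The forecaster judged that the exo path would have the lower barrier.

Unless something else is named, barriers are counted from the separated molecules and given in electronic energy, in the gas phase, at ωB97M-V/def2-TZVP//B3LYP-D3(BJ)/def2-SVP. The blind forecast that the exo path would have the lower barrier holds: the barrier in electronic energy above the separated molecules at ωB97M-V/def2-TZVP//B3LYP-D3(BJ)/def2-SVP in the gas phase on the endo path, 3.5 kcal/mol, is higher than that on the exo path, 1.4 kcal/mol. The size of the gap comes next. The blind forecast of 1.5 kcal/mol for the gap by which the exo path would lie below the other, both barriers taken in electronic energy above the separated molecules at ωB97M-V/def2-TZVP//B3LYP-D3(BJ)/def2-SVP in the gas phase, came out 0.6 kcal/mol too small, which counts as a hit.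

Each path can now be followed to its transition state, where the reacting atoms form a ring of five atoms. Along the exo path, the optimised structure has lengths of 2.47 Å for C7-C2 and 2.54 Å for C6-C5 at the exo transition state. For the progress of these bonds, bond orders are Wiberg bond orders in the IAO basis, at B3LYP-D3(BJ)/def2-SVP. At the exo transition state, C7-C2 and C6-C5 are about equally far along. The endo path comes to a structure with lengths of 2.42 Å for C7-C2 and 2.53 Å for C6-C5 at the endo transition state. At the endo transition state, C7-C2 and C6-C5 are about equally far along. The place of these saddle points on the path is a separate question: the transition state is early in both paths.

The two barriers can now stand side by side. The barrier in electronic energy above the separated molecules at ωB97M-V/def2-TZVP//B3LYP-D3(BJ)/def2-SVP in the gas phase of the exo path lies 2.1 kcal/mol below that of the endo path, and the exo path is favoured over the endo path, of the paths computed.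

What separates the two saddle points? The two paths are about the same in the C6-C5 distance, the mean share of their change in bond order that the two forming bonds have made and the synchronicity, all at the transition state. Attention therefore goes to the other forming bond. C7-C2 at the exo transition state, 2.47 Å, is longer than that bond at the endo transition state, 2.42 Å.

The products offer one further comparison. The reaction energy in electronic energy between the separate, relaxed molecules of the two sides at ωB97M-V/def2-TZVP//B3LYP-D3(BJ)/def2-SVP in the gas phase on the endo path, -72.5 kcal/mol, and that on the exo path, -72.5 kcal/mol, are about the same. The calculation also carries a second pair of barriers. The barrier in electronic energy above the separated molecules at B3LYP-D3(BJ)/def2-SVP in the gas phase on the exo path, -1.5 kcal/mol, is lower than that on the endo path, -0.1 kcal/mol.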